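In `c1csc([C:2]#[N+:5][O-:8])c1.C[C:3](Br)=[CH2:4]>>C[C@:3]1(Br)[O:8][N:5]=[C:2](c2cccs2)[CH2:4]1` two bonds have to be made, C2-C4 and O8-C3, and no bond has to be broken outright. C4-C3 drops to a single bond, C2-N5 is drawn triple on the left and double on the right, and O8-N5 is drawn single on both sides. As drawn, from left to right, this step is a 1,3-dipolar cycloaddition of a nitrile oxide to an alkene.

On the left stands `[O-:8][N+:5]#[C:2]c1cccs1`. Its chain of three atoms, C2, N5 and O8, carries a plus charge on N5 and a minus charge on O8, and C2 bears the thiophene ring. Beside it stands `[CH2:4]=[C:3](C)Br`: C3 carries the bromine and the methyl group, and C4 is the methylene end of the double bond. C2 has to reach C4, and O8 has to reach C3. The product `C[C@@:3]1(Br)[CH2:4][C:2](c2cccs2)=[N:5][O:8]1` holds a five-membered ring. That ring runs through O8, N5, C2, C4 and C3, with the thiophene ring on C2 and both bromine and methyl on C3.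

Three things are open: the height of the barrier, the place of the transition state, and the order in which the new bonds change.

Here the level is B3LYP-D3(BJ)/def2-SVP in the gas phase, energies are told in electronic energy and a barrier is measured from the complex of the two partners, save where something else is named. Bond orders are Wiberg bond orders in the IAO basis.

Where on the path does the transition state lie? The transition state lies at 28% of the stretch of the path in which the bonds change. How far have the bond changes come there? Judged by how far the bond changes have come at the transition state, 25% on average (under 40% early, over 60% late), the transition state is early; the per cent of the stretch says where it lies on the way, which is another measure. How high is that point? The calculation gives a barrier of 16.6 kcal/mol above the complex of the two partners, in electronic energy at B3LYP-D3(BJ)/def2-SVP in the gas phase. Beside it stands a barrier of 19.1 kcal/mol above the complex of the two partners, in electronic energy at ωB97M-V/def2-TZVP//B3LYP-D3(BJ)/def2-SVP in the gas phase.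

Beyond the transition state, read C2-C4 and O8-C3 again. 49% into the stretch of the path in which the bonds change, the electronic energy at B3LYP-D3(BJ)/def2-SVP in the gas phase stands at 8.3 kcal/mol above the complex of the two partners; C2-C4 is 1.88 Å long (bond order 0.69), O8-C3 is 2.20 Å long (0.41).

Do these two bonds change together or one after the other? Along the path C2-C4 changes before O8-C3. At what point on the path does each reach its midpoint? C2-C4 is half changed at 38% of the stretch of the path in which the bonds change, and O8-C3 is half changed at 59% of that stretch.

The bond to watch from here is O8-C3, which closes the ring at C3 and gives the oxygen its second single bond. 100% into the stretch of the path in which the bonds change, the electronic energy at B3LYP-D3(BJ)/def2-SVP in the gas phase stands at 35.3 kcal/mol below the complex of the two partners; C2-C4 is 1.54 Å long (bond order 0.98), O8-C3 is 1.51 Å long (0.91). The path goes on beyond the point at 100% of that stretch: the energy there is still 5.7 kcal/mol above the minimum at the product end of the path. For the step as a whole, the computed figure is a reaction energy that comes to -41.0 kcal/mol between the minima at the two ends of the path, in electronic energy at B3LYP-D3(BJ)/def2-SVP in the gas phase. With the geometries unchanged, a better level, ωB97M-V/def2-TZVP, gives this step a reaction energy of -50.3 kcal/mol.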